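The bonds to be made and broken, named by their atom labels, are read from the drawing `CC/[CH:3]=[N+:2](/C)[CH2-:6].CO[C:1](C)=[CH2:4]>>CC[C@H:3]1[N:2](C)[CH2:6][CH2:4][C@:1]1(C)OC`. The step drawn here, read from left to right, is a 1,3-dipolar cycloaddition of an azomethine ylide to an alkene. The ylide `[CH2-:6]/[N+:2](C)=[CH:3]\CC` is a chain of three atoms, C3, N2 and C6, with the formal positive charge on N2 and the formal negative charge on C6. C3 bears an ethyl group and one hydrogen and is double-bonded to N2, which also bears a methyl group, and C6 is a methylene end. The alkene `[CH2:4]=[C:1](C)OC` has its double bond between C1 and C4: C1 bears a methoxy group and a methyl group, and C4 is a methylene end. Two bonds form, C3-C1 and C6-C4, one at each end of the ylide. None of the drawn bonds breaks outright: C3-N2 and C1-C4 each drop to a single bond. At the saddle point the reacting atoms form a ring of five atoms, and the shape is exo, with the methyl group on C1 as the reference group. The product is an uncharged five-membered ring of N2, C3, C1, C4 and C6, in which N2 is a neutral amine nitrogen, C1 is a quaternary carbon bearing the methoxy and methyl groups, and C3 and C1 are drawn as stereocentres. Both barriers start from the separated molecules; B3LYP-D3(BJ)/def2-SVP is the level of geometries, harmonic frequencies and energies alike; the gases are ideal, 1 atm each, 298.15 K; in this class two molecules meet at the saddle point. To reach a free energy of activation the electronic barrier is corrected for zero-point energy, for thermal enthalpy and, through minus the temperature times its change, for entropy. In free energy the barrier of this step reads 20.6 kcal/mol, in electronic energy 5.6 kcal/mol: they differ by the correction, +15.0 kcal/mol. The entropy term alone comes to +14.1 kcal/mol: at the saddle point two molecules move as one unit, and free motion has turned into vibration. The corrections of 170 counted steps of the class have a median of +14.3 kcal/mol; four fifths lie from +13.3 kcal/mol to +15.2 kcal/mol; the step told here lies inside that range. On a further step of the class add 14.3 kcal/mol to the electronic barrier and keep a margin of 1.0 kcal/mol: that held in at least four of five counted steps. Here: 19.9 kcal/mol by the sum, 20.6 kcal/mol by the calculation: 0.7 kcal/mol apart, inside the margin.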